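Let us start from what is drawn on the board: the acetoxy member `CC(=O)O[C:7]1=[C:3](C)[CH2:5][O:8][C:4](=O)[CH2:1]1` and the fluoro member `C[C:3]1=[C:7](F)[CH2:1][C:4](=O)[O:8][CH2:5]1`. Each is a six-membered ring of C1, C7, C3, C5, O8 and C4, with a carbonyl oxygen on C4, a methyl group on C3 and the ring's double bond between C7 and C3. We see two bonds break, C1-C4 and C5-O8. C1-C7 and C3-C5 each rise to a double bond, O8-C4 rises to a double bond, and C7-C3 drops to a single bond. Carbon dioxide leaves, and the diene `C=C(C)C(=C)OC(C)=O` or `C=C(C)C(=C)F` remains.

The one change is the group on C7: acetoxy in one member, fluoro in the other. The group stands on neither breaking bond. C7 is next to C1, the carbon at one end of C1-C4.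

The forecaster reasoned that carbon dioxide would leave as the electron-poor component and that the emerging diene would be the electron-rich one. It reasoned that density pushed into the C1-C7 portion should lower the saddle point. The forecaster expected the acetoxy group to act as a net donor through its oxygen lone pair, and it expected that group to stabilise positive charge on the carbon framework during the stretch of C5-O8. Fluorine would donate too, but its inductive withdrawal should largely cancel that donation. The forecaster concluded that the acetoxy member would have the lower barrier, and it guessed a value for the gap between the two.

Unless something else is named, an energy here is an electronic energy at ωB97M-V/def2-TZVP on geometries from B3LYP-D3(BJ)/def2-SVP in the gas phase, and a barrier is counted from the reactant at its lowest located minimum. On the ordering of the two members, the blind forecast that the acetoxy member would have the lower barrier does not hold: the barrier in electronic energy above the reactant at its lowest located minimum at ωB97M-V/def2-TZVP//B3LYP-D3(BJ)/def2-SVP in the gas phase for the acetoxy member, 44.5 kcal/mol, is higher than that for the fluoro member, 43.4 kcal/mol. The blind forecast of 1.5 kcal/mol for the gap by which the acetoxy member would lie below the other, both barriers taken in electronic energy above the reactant at its lowest located minimum at ωB97M-V/def2-TZVP//B3LYP-D3(BJ)/def2-SVP in the gas phase, came out 2.6 kcal/mol too large. Going from the acetoxy group to fluorine on C7, the barrier in electronic energy above the reactant at its lowest located minimum at ωB97M-V/def2-TZVP//B3LYP-D3(BJ)/def2-SVP in the gas phase of the fluoro member lies 1.1 kcal/mol below that of the acetoxy member.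

Now we look at the transition states. The bond orders are of Wiberg's kind, in the IAO basis, at B3LYP-D3(BJ)/def2-SVP. We ask about C1-C4, the breaking bond next to the carbon that bears the group, and then about C5-O8. Set side by side, the two members are about the same in the C1-C4 distance, the C5-O8 distance, the mean share of their change in bond order that the two breaking bonds have made and the synchronicity, all at the transition state. Taking each member on its own, at the transition state of the acetoxy member, C1-C4 is less advanced than C5-O8. C5-O8 is further along than C1-C4 at the transition state of the fluoro member. For the place of the saddle point along the path, the transition state is central in both members.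

Next we ask where the step ends, with the diene and carbon dioxide apart. The calculation has it that the reaction energy in electronic energy between the separate, relaxed molecules of the two sides at ωB97M-V/def2-TZVP//B3LYP-D3(BJ)/def2-SVP in the gas phase for the fluoro member, 0.7 kcal/mol, is lower than that for the acetoxy member, 2.9 kcal/mol. Last on the board go the two barriers from the optimisation itself, where the barrier in electronic energy above the reactant at its lowest located minimum at B3LYP-D3(BJ)/def2-SVP in the gas phase for the acetoxy member, 39.4 kcal/mol, and that for the fluoro member, 38.5 kcal/mol, are about the same.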